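Exam question: follow the step `C[C:4](C)=[N+:3]=[N-:1].C[C:7](C1CCC1)=[CH2:9]>>C[C:4]1(C)[N:3]=[N:1][CH2:9][C@@:7]1(C)C1CCC1` from left to right along its path, and say where its transition state lies and how high its barrier is.

The ring in which the bonds change has five atoms: C4, N3, N1, C9 and C7. C4 carries two methyl groups and is drawn with a double bond to N3. N3 bears the formal positive charge and N1, at the end of the chain, the formal negative charge. In the alkene `[CH2:9]=[C:7](C)C1CCC1`, C7 carries a methyl group and a cyclobutyl ring, and C9 is a methylene end joined to C7 by a double bond. Two bonds form, C4-C7 and N1-C9. C4-N3 drops to a single bond. C7-C9 drops to a single bond. In the product `C[C:4]1(C)[N:3]=[N:1][CH2:9][C@@:7]1(C)C1CCC1` a five-membered ring holds the two nitrogens, with the two methyl groups on C4 and the methyl group and the cyclobutyl ring on C7, while C9 stays a methylene group. In that ring C7 has four carbon neighbours, and C4 has three carbons and N3 as neighbours.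

The step drawn here, read from left to right, is a 1,3-dipolar cycloaddition of a diazo compound to an alkene.

Numbers come next. Unless the sentence names something else, read every energy as electronic energy at B3LYP-D3(BJ)/def2-SVP in the gas phase and every barrier as measured from the complex of the two partners. Bond orders are Wiberg bond orders in the IAO basis. The structures leave open where on the path the transition state lies, how far the two forming bonds have changed there, and how high the barrier is.

Where on the path does the transition state lie? The transition state comes at 43% of the stretch of the path in which the bonds change. How far have the two forming bonds changed at that point? The two forming bonds have made 35% of their change in bond order at the transition state, on average: by that measure (under 40% early, over 60% late) it is early; where it lies on the way, in per cent of the stretch, is another measure. What do C4-C7 and N1-C9 look like there, in length and bond order? The point at 43% of the stretch of the path in which the bonds change has an electronic energy at B3LYP-D3(BJ)/def2-SVP in the gas phase of 19.2 kcal/mol above the complex of the two partners, with 2.35 Å for C4-C7 (bond order 0.33), 2.17 Å for N1-C9 (0.35).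

How high is the barrier? The computed step has a 19.2 kcal/mol barrier in electronic energy above the complex of the two partners at B3LYP-D3(BJ)/def2-SVP in the gas phase. Beside it the calculation places a 21.5 kcal/mol barrier in electronic energy above the complex of the two partners at ωB97M-V/def2-TZVP//B3LYP-D3(BJ)/def2-SVP in the gas phase. The path runs in one stage.

Then C4-C7 and N1-C9 are the bonds to read again. The point at 97% of the stretch of the path in which the bonds change has an electronic energy at B3LYP-D3(BJ)/def2-SVP in the gas phase of 13.6 kcal/mol below the complex of the two partners, with 1.77 Å for C4-C7 (bond order 0.87), 1.57 Å for N1-C9 (0.94). At 97% of that stretch the path is not yet at its end: the energy there lies 12.9 kcal/mol above the minimum at the product end of the path. For the step the calculation finds a -26.5 kcal/mol reaction energy in electronic energy between the minima at the two ends of the path at B3LYP-D3(BJ)/def2-SVP in the gas phase. On the same geometries the more reliable ωB97M-V/def2-TZVP gives this step a reaction energy of -35.7 kcal/mol.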